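What does it cost to shift an allyl group from sulfur to oxygen, when the carbon that bonds to oxygen is a different carbon from the one that was bonded to sulfur? Here is the step as drawn: `CC(C)(C)c1cc([S@:5]([CH2:6][CH:9]=[CH2:4])=[O:7])c2oc(N(N)CCC#N)nc2c1>>[CH2:6]=[CH:9][CH2:4][O:7][S:5]c1cc(cc2nc(N(N)CCC#N)oc12)C(C)(C)C`. Read the labels with me. In the reactant, S5 carries O7 and C6; C6 is a methylene joined to C9, and C9 is double-bonded to the terminal carbon C4. In the product, O7 sits between S5 and C4. What has to happen? C4-O7 forms and C6-S5 breaks. C4-C9 falls to a single bond, C9-C6 becomes double, and S5-O7 turns into a single bond. The reaction is a [2,3]-sigmatropic shift of an allyl sulfoxide.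

Which groups stand near? C4 and C6 carry only hydrogens, and C9 carries one hydrogen. S5 sits on a benzene ring. That ring is fused to a five-membered ring with one oxygen and one nitrogen, and it bears a tert-butyl group; the five-membered ring holds a nitrogen side chain with a cyano group at its tip. Two questions stay open. How far apart are the atoms of the new bond and of the old one at the saddle point? And how much bonding does each pair share there?

Take the distances. The saddle point shows 1.99 Å for C4-O7 and 2.43 Å for C6-S5 in the transition state. Beside those stand C6-S5 measuring 1.84 Å at the path's reactant end and C4-O7 measuring 1.44 Å at the end of the path. Now the bonding. Here, the Wiberg bond orders were taken from GFN2-xTB. The saddle point has C4-O7 with a bond order of 0.36 at the saddle and C6-S5 with a bond order of 0.35. Within the allyl frame it has C9-C6 with a bond order of 1.51 and C4-C9 with a bond order of 1.43, and at sulfur it has S5-O7 with a bond order of 1.59.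

How high is the climb? For the energies, the measure is gas-phase electronic energy, from the path's first minimum, where nothing else is named. Behind both energies and geometries stands the neural network potential OrbMol v2. The calculation gives a barrier that comes to 24.4 kcal/mol. And where does the step come out? This step has a reaction energy of -0.1 kcal/mol from one end of the path to the other. The path was traced from one starting conformer. The potential was trained to match ωB97M-V in def2-TZVPD. The energy of the saddle point was lowered by three tenths of a kcal/mol, to agree with DFT on steps of this kind. The sign of the gas-phase reaction energy is no guide to solution, where an allylic sulfoxide is as a rule favoured over its sulfenate, though less so with an electron-poor ring on sulfur.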